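For the step `O=c1o[cH:2][cH:3][cH:5][c:4]1Cl.CN(C)C(=O)[C:9]#[CH:8]>>CN(C)C(=O)[C:9]1=[CH:8][C@@H:2]2OC(=O)[C@@:4]1(Cl)[CH:5]=[CH:3]2`, how high is the barrier and what does the transition state look like?

The forecaster could see the structures, the bonds that change, the level, the medium and what was asked; every number of the calculation stayed hidden from it. As drawn, from left to right, this step is a Diels-Alder reaction of a 2-pyrone with an alkyne. Partner A is `O=c1o[cH:2][cH:3][cH:5][c:4]1Cl`, which bears C2, C3, C4 and C5, and partner B is `[CH:8]#[C:9]C(=O)N(C)C`, which bears C8 and C9. In partner A, C2 carries the ring oxygen and C4 carries the chlorine and stands next to the ring carbonyl carbon, while C3 and C5 link the two. In partner B, C8 carries a hydrogen and C9 carries the dimethylamide group. Two bonds form, C4-C9 and C2-C8, and the product carries a double bond between C8 and C9. In the drawn product C5-C3 rises to a double bond, and C4-C5 and C3-C2 each drop to a single bond.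

The forecaster mistook C2 beside the ring oxygen for the electron-rich end of partner A and C4 for the electron-poorer end, though the ring oxygen and the ring carbonyl in fact polarise the diene the other way round. It expected the amide carbonyl to make C8 the electrophilic carbon of partner B. The forecaster concluded that C2 should reach toward C8 and that this bond should run ahead. The pair C4 and C9 was thought to be the less complementary one, and that bond should stay noticeably longer. On the energy, the forecaster reasoned that the pyrone ring would lose part of its conjugation and that the amide would be a weak acceptor. It expected the count from a bound complex to add to the barrier. The forecaster pictured a central transition state, neither clearly early nor clearly late.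

Now to the calculation, beginning with the geometry. The saddle point of the step has a single imaginary frequency of 521i cm-1. The optimised structure has C4-C9 measuring 2.53 Å at the transition state. The forecast of 2.50 Å for C4-C9 came out 0.03 Å too short, which counts as a hit. For the bond at C2 the same structure has C2-C8 measuring 2.00 Å. The forecast of 2.15 Å for C2-C8 came out 0.15 Å too long, which counts as a hit. The product end of the path serves as the yardstick for both, with C4-C9 measuring 1.54 Å at the product end of the path and C2-C8 measuring 1.52 Å.

How far have the bonds come at the saddle point? The charges are IAO charges and the bond orders are of Wiberg's kind, in the IAO basis. The computed values are C4-C9 with a bond order of 0.21 at the transition state and C2-C8 with a bond order of 0.45. Measured against the whole path, C4-C9 stands at 22% of its change in bond order, and C2-C8 stands at 46% of its change in bond order. The two forming bonds have made 34% of their change in bond order on average. In the motion across the saddle point, C4-C9 makes up 17% of the stretching of the two forming bonds in the imaginary mode, and C2-C8 makes up 83% of the stretching of the two forming bonds in the imaginary mode. The blind forecast that the transition state would be central does not hold: the transition state is early. C2-C8 is further along than C4-C9 at the transition state. On the sequence along the path, along the path C2-C8 changes before C4-C9. Along the path the bonds change in one stage.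

The energies are the last question. For these, the level is B3LYP-D3(BJ)/def2-SVP in the gas phase and the energies are given in electronic energy, unless something else is named; a barrier is counted from the complex of the two partners. The step as a whole comes with a reaction energy of -25.7 kcal/mol in electronic energy between the minima at the two ends of the path at B3LYP-D3(BJ)/def2-SVP in the gas phase. The orbitals of the separate partners give the HOMO of partner A at -6.7 eV at B3LYP-D3(BJ)/def2-SVP and the LUMO of partner A at -2.1 eV at B3LYP-D3(BJ)/def2-SVP on one side. On the other side stand the HOMO of partner B at -6.8 eV at B3LYP-D3(BJ)/def2-SVP and the LUMO of partner B at -0.9 eV at B3LYP-D3(BJ)/def2-SVP. The gap from the HOMO of partner A to the LUMO of partner B at B3LYP-D3(BJ)/def2-SVP, 5.8 eV, is larger than the gap from the HOMO of partner B to the LUMO of partner A at B3LYP-D3(BJ)/def2-SVP, 4.7 eV. Reaching the saddle point costs an electronic distortion energy of partner A of 19.6 kcal/mol at B3LYP-D3(BJ)/def2-SVP in the gas phase. Partner B needs an electronic distortion energy of partner B of 12.3 kcal/mol at B3LYP-D3(BJ)/def2-SVP in the gas phase. Against these stands an electronic interaction energy of -20.4 kcal/mol between the two distorted partners at the transition state at B3LYP-D3(BJ)/def2-SVP in the gas phase.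

The climb itself can be read with several functionals on the same structures. One of them gives a barrier of 21.0 kcal/mol in electronic energy above the complex of the two partners at PBE0-D3(BJ)/def2-TZVP//B3LYP-D3(BJ)/def2-SVP in the gas phase. Another reading is a barrier of 27.9 kcal/mol in electronic energy above the complex of the two partners at ωB97X-D/6-311+G(d,p)//B3LYP-D3(BJ)/def2-SVP in the gas phase. With the triple-zeta basis the calculation has a barrier of 28.4 kcal/mol in electronic energy above the complex of the two partners at ωB97X-D/def2-TZVP//B3LYP-D3(BJ)/def2-SVP in the gas phase. The home value is a barrier of 23.4 kcal/mol in electronic energy above the complex of the two partners at B3LYP-D3(BJ)/def2-SVP in the gas phase. The blind forecast of 23.0 kcal/mol for the barrier in electronic energy above the complex of the two partners at B3LYP-D3(BJ)/def2-SVP in the gas phase came out 0.4 kcal/mol too low, which counts as a hit.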